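Bonds to make and break, by atom label, read off `CC(C)[C:1]([C:9](C)=[O:10])=[C:6]=[O:8].C[CH:4]=[O:2]>>CC(C)[C:1]1=[C:9](C)[O:10][C@H:4](C)[O:2][C:6]1=[O:8]`. As drawn, from left to right, this step is a [4+2] cycloaddition of an alpha-oxoketene with a carbonyl compound to a 1,3-dioxin-4-one.

Two bonds form: O10-C4 and C6-O2. Nothing breaks outright as drawn, so everything else on my list is a change of drawn bond order.

Now the partners, atom by atom. In `C[C:9](=[O:10])[C:1](=[C:6]=[O:8])C(C)C` the centre of attention is C1, which bears an isopropyl group, the acetyl carbon C9, and a double bond to the ketene carbon C6. C6 has a second double bond, to O8, and no other substituent. C9 bears a methyl group and a double bond to O10. Reading along the chain gives O10, C9, C1, C6: four atoms in a row, with O10 and C6 as the two ends that take up the new bonds. In `C[CH:4]=[O:2]`, acetaldehyde, C4 bears a hydrogen, a methyl group and a double bond to O2. Among the reacting atoms, C4 alone carries a hydrogen.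

The pairing to remember: the aldehyde carbon C4 bonds to the acetyl oxygen O10, and the aldehyde oxygen O2 bonds to the ketene carbon C6.

Drawn changes in the old bonds: O10-C9 drops to a single bond. C1-C6 drops to a single bond. C4-O2 drops to a single bond. C9-C1 rises to a double bond.

What is new in `C[C:9]1=[C:1](C(C)C)[C:6](=[O:8])[O:2][C@@H:4](C)[O:10]1` is a six-membered ring of C1, C9, O10, C4, O2 and C6. C4 now bears O10, O2, a methyl group and a hydrogen, and it is a stereocentre, drawn as one configuration. C6 is a carbonyl carbon bound to O2 and C1.

Counted from the separated molecules; in this class two molecules meet at the saddle point; all at B3LYP-D3(BJ)/def2-SVP, geometries and harmonic frequencies too, as ideal gases at 298.15 K and 1 atm each. The Gibbs free energy of activation is the electronic barrier plus the changes in zero-point energy and thermal enthalpy, plus the entropy term, which is minus the temperature times the change in entropy. The barrier goes from 3.0 kcal/mol in electronic energy to 17.1 kcal/mol in free energy: by +14.1 kcal/mol. Two molecules become one unit at the saddle point, so free motion turns into vibration: the entropy term alone comes to +13.0 kcal/mol. Four in five of 66 counted reactions of the class show a correction from +14.0 kcal/mol to +16.2 kcal/mol, median +15.2 kcal/mol; here it lies inside that range. Adding 15.2 kcal/mol to the electronic barrier of each of these reactions gave the one in free energy to within 1.2 kcal/mol in at least four cases in five: the margin to keep. Here: 18.2 kcal/mol by the sum, 17.1 kcal/mol by the calculation: 1.1 kcal/mol apart, inside the margin.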